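`[CH2:3]=[O+:2][O-:7].C[C:5](c1ccccc1)=[CH2:8]`

In both reactions the alkene carbon C5 carries a methyl group and one further group, while the methylene end C8 bears only hydrogens. That further group is phenyl in `C=C(C)c1ccccc1` and cyclopropyl in `C=C(C)C1CC1`. The three-atom partner `C=[O+][O-]` is common to both. The phenyl reaction is drawn as `[CH2:3]=[O+:2][O-:7].C[C:5](c1ccccc1)=[CH2:8]>>C[C@:5]1(c2ccccc2)[CH2:3][O:2][O:7][CH2:8]1`, and the cyclopropyl reaction as `[CH2:3]=[O+:2][O-:7].C[C:5](C1CC1)=[CH2:8]>>C[C@:5]1(C2CC2)[CH2:3][O:2][O:7][CH2:8]1`. The new bonds are C3-C5 and O7-C8. C3-O2 drops to a single bond, and C5-C8 drops to a single bond. The varied group thus stands directly on an atom that gains a bond.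

The forecaster reasoned that both groups would donate into C5 as positive charge developed there. The forecaster expected the difference between them to lie elsewhere. The forecaster reasoned that the phenyl ring would lose part of its conjugation with the alkene as C5 turned tetrahedral. The cyclopropyl group was thought to have only weak conjugation with the double bond and to lose less. The forecaster thought that the wider phenyl ring would hinder the approach of C3 to C5 beyond what the compact cyclopropyl group would do. The forecaster concluded that the cyclopropyl alkene would have the lower barrier by a small gap.

What follows is electronic energy at ωB97M-V/def2-TZVP on geometries from B3LYP-D3(BJ)/def2-SVP in the gas phase wherever nothing else is named, with each barrier counted from the separated molecules. On the order of the two barriers, the blind forecast that the cyclopropyl member would have the lower barrier does not hold: the barrier in electronic energy above the separated molecules at ωB97M-V/def2-TZVP//B3LYP-D3(BJ)/def2-SVP in the gas phase for the phenyl member, -2.8 kcal/mol, is lower than that for the cyclopropyl member, -0.6 kcal/mol. The blind forecast of 1.5 kcal/mol for the gap by which the cyclopropyl member would lie below the other, both barriers taken in electronic energy above the separated molecules at ωB97M-V/def2-TZVP//B3LYP-D3(BJ)/def2-SVP in the gas phase, came out 3.7 kcal/mol too large. Between the two alkenes, the barrier in electronic energy above the separated molecules at ωB97M-V/def2-TZVP//B3LYP-D3(BJ)/def2-SVP in the gas phase of the cyclopropyl member lies 2.2 kcal/mol above that of the phenyl member.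

The varied group stands on C5. The bond to look at next is C3-C5. C3-C5 at the transition state of the cyclopropyl member, 2.38 Å, is shorter than that bond at the transition state of the phenyl member, 2.42 Å. The other new bond closes at the methylene end of the alkene. O7-C8 at the transition state of the phenyl member, 2.35 Å, is shorter than that bond at the transition state of the cyclopropyl member, 2.41 Å.

For how far each bond has come, the bond orders are of Wiberg's kind, in the IAO basis, at B3LYP-D3(BJ)/def2-SVP. In these terms, O7-C8 and C3-C5 are about equally far along at the transition state of the phenyl member, and at the transition state of the cyclopropyl member, C3-C5 and O7-C8 are about equally far along. Across the pair, the transition state is early in both members. The two members are about the same in the mean share of their change in bond order that the two forming bonds have made and the synchronicity, all at the transition state.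

The phenyl product is `CC1(c2ccccc2)COOC1`, and the cyclopropyl product is `CC1(C2CC2)COOC1`. At that end of the step, the reaction energy in electronic energy between the separate, relaxed molecules of the two sides at ωB97M-V/def2-TZVP//B3LYP-D3(BJ)/def2-SVP in the gas phase for the cyclopropyl member, -68.6 kcal/mol, is lower than that for the phenyl member, -67.5 kcal/mol. For the barriers once more, the barrier in electronic energy above the separated molecules at B3LYP-D3(BJ)/def2-SVP in the gas phase for the cyclopropyl member, -4.0 kcal/mol, is higher than that for the phenyl member, -6.3 kcal/mol.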